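Two bonds have to be made in `C[N-:5][N+:1]#[C:4]C1CC1.C1C[C:7](=[O:2])C1>>C[N:5]1[N:1]=[C:4](C2CC2)[O:2][C:7]12CCC2`: C4-O2 and N5-C7. No bond is drawn as broken. C4-N1 drops to a double bond, and O2-C7 drops to a single bond. N5-N1 is drawn as a single bond on both sides.

Read the left side atom by atom. In `C[N-:5][N+:1]#[C:4]C1CC1` a methyl group stands on N5, which carries the formal negative charge; N5 is bonded to N1, which carries the formal positive charge; N1 is joined by a triple bond to C4, and C4 bears a cyclopropyl ring. The other molecule, `[O:2]=[C:7]1CCC1`, is a four-membered ring with C7 as its carbonyl carbon and O2 as its oxygen. C4 takes up O2 and N5 takes up C7, so each end of the chain meets one end of the carbonyl group. On the right, in `C[N:5]1[N:1]=[C:4](C2CC2)[O:2][C:7]12CCC2`, N5 is bonded to N1 and C7, N1 is double-bonded to C4, C4 is bonded to O2, and O2 is bonded to C7, so a five-membered ring closes. C7 belongs to this new ring and to the four-membered ring. The step drawn here, read from left to right, is a 1,3-dipolar cycloaddition of a nitrile imine to a carbonyl group.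

The path itself comes next. Unless the sentence names something else, read every energy as electronic energy at B3LYP-D3(BJ)/def2-SVP in the gas phase and every barrier as measured from the complex of the two partners. By bond order is meant the Wiberg bond order in the IAO basis, by charge the IAO charge. How long are C4-O2 and N5-C7 at a point on the climb, and what bond order does each carry? 26% into the stretch of the path in which the bonds change, the electronic energy at B3LYP-D3(BJ)/def2-SVP in the gas phase stands at 9.4 kcal/mol above the complex of the two partners; C4-O2 is 2.32 Å long (bond order 0.10), N5-C7 is 2.29 Å long (0.20).

The reacting atoms N5, N1, C4, O2 and C7 form a ring of five atoms at the transition state. Where on the path does that transition state lie? The transition state is reached at 43% of the stretch of the path in which the bonds change.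

How high does it stand? The calculation gives a barrier of 11.6 kcal/mol in electronic energy above the complex of the two partners at B3LYP-D3(BJ)/def2-SVP in the gas phase. Beside it stands a barrier of 11.4 kcal/mol in electronic energy above the complex of the two partners at ωB97M-V/def2-TZVP//B3LYP-D3(BJ)/def2-SVP in the gas phase.

How far have the two forming bonds come at the transition state, judged by bond order? The two forming bonds have made 29% of their change in bond order at the transition state, on average: by that measure (under 40% early, over 60% late) it is early; where it lies on the way, in per cent of the stretch, is another measure.

Along the path the bonds change in one stage. What do C4-O2 and N5-C7 look like beyond the transition state? 77% into the stretch of the path in which the bonds change, the electronic energy at B3LYP-D3(BJ)/def2-SVP in the gas phase stands at 8.2 kcal/mol below the complex of the two partners; C4-O2 is 1.71 Å long (bond order 0.72), N5-C7 is 1.76 Å long (0.76). From the point at 77% of that stretch the energy has 32.5 kcal/mol yet to fall to the minimum at the product end of the path. The step has a -40.7 kcal/mol reaction energy in electronic energy between the minima at the two ends of the path at B3LYP-D3(BJ)/def2-SVP in the gas phase.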